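Question: in the step `Cl[C:3][CH2:9]c1ccc(Br)cc1>>Cl/[CH:3]=[CH:9]/c1ccc(Br)cc1`, which bonds change between which atoms, and what does each reacting atom carry on either side?

H9-C3 has to be made and H9-C9 has to be broken. The step drawn here, read from left to right, is a 1,2-shift of hydrogen in a singlet carbene.

The reactant is a neutral molecule with a two-carbon chain that runs from a chlorine atom to a benzene ring. At the chlorine end of the chain stands C3, the carbene carbon. As drawn it has two neighbours, the chlorine atom and C9, and it bears no hydrogen. C9 is a methylene carbon with four neighbours: C3, the ring, H9 and a second hydrogen that carries no label. The ring has six carbons and bears a bromine atom para to the chain.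

Of the two hydrogens on C9, H9 is the one that changes partner, and its old and new partners are neighbours in the reactant. The H9-C9 bond breaks, the new H9-C3 bond forms, and C9-C3 rises to a double bond. The product is thus an alkene: C3 now bears the chlorine atom and the former H9, C9 bears the ring and its remaining hydrogen, and chlorine and ring stand trans across the double bond as drawn.

The carbon-chlorine bond, the bond that joins the chain to the ring, the carbon-bromine bond and the ring itself stay as drawn. Reactant and product are isomers: each holds eight carbons, six hydrogens, one chlorine and one bromine.

In this class one molecule passes through the saddle point; level, geometries and harmonic frequencies: B3LYP-D3(BJ)/def2-SVP, gas phase; both barriers count from the reactant at its lowest located minimum. Added here is the change in zero-point energy, the energy that a molecule's vibrations keep even at absolute zero. 8.5 kcal/mol in electronic energy, 6.6 kcal/mol with zero-point energy: a correction of -1.9 kcal/mol. Four in five of 117 counted reactions of the class show a correction from -2.6 kcal/mol to -1.6 kcal/mol, median -2.0 kcal/mol. A margin of 0.6 kcal/mol around the electronic barrier less 2.0 kcal/mol took in at least four in five of these reactions: keep it for a further reaction. Here: 6.5 kcal/mol with the median correction, 6.6 kcal/mol by the calculation: 0.1 kcal/mol apart, inside the margin.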